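Question: what does the step `CC[C:7]#[N+:1][CH2-:8].C[C:4]#[C:2]c1ccccc1F>>CC[C:7]1=[N:1][CH2:8][C:4](C)=[C:2]1c1ccccc1F` do to its labelled atoms, and what sits at each of them?

As drawn, from left to right, this step is a 1,3-dipolar cycloaddition of a nitrile ylide to an alkyne.

In the ylide, an ethyl group sits on C7, which is triply bonded to N1; N1 bears the formal positive charge and a single bond to C8, a methylene end with the formal negative charge. In the alkyne, C4 carries a methyl group and C2 a phenyl ring with fluorine on the ring carbon next to the point of attachment, and neither alkyne carbon bears a hydrogen. Two bonds form, C7-C2 and C8-C4, each joining an end of the ylide to an end of the alkyne. Of the two ways these ends can pair, the drawing has the ethyl-bearing carbon with the aryl-bearing carbon and the methylene end with the methyl-bearing carbon. C2-C4, a triple bond in the alkyne, is a double bond in the product. The carbon-nitrogen triple bond of the ylide is a double bond there too, and the product bears no formal charge. C7, N1, C8, C4 and C2 make up its five-membered ring, in which the ethyl and aryl groups stand on neighbouring atoms and N1 lies between C7 and C8.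

As its zero a barrier has the separated molecules; nothing was optimised in a solvent model: the gas-phase geometries are kept, and the energy in such a model is computed on them as they are; all barriers rest on electronic energies from B3LYP-D3(BJ)/def2-SVP. This step's barrier is 5.0 kcal/mol in the gas phase and 6.1 kcal/mol in a conductor-like polarizable continuum model of toluene; that makes a shift of +1.1 kcal/mol. Looking at all 305 counted steps of this class, the median of the shifts is +1.0 kcal/mol, and +0.6 kcal/mol to +1.4 kcal/mol is the span of eight in ten; this step, itself counted, lies within that span. With a further step of the class in view, its barrier in the gas phase plus 1.0 kcal/mol stands for the one in the conductor-like model of toluene, plus or minus 0.4 kcal/mol, the farthest that the span runs from its median; the margin tells how well the one medium's barrier can stand in for the other's, nothing on the continuum model's accuracy. Taking this step as the case, 5.0 kcal/mol plus 1.0 kcal/mol is 6.0 kcal/mol; computed in the conductor-like model of toluene, the barrier is 6.1 kcal/mol, a distance of 0.1 kcal/mol, inside the margin; with nothing added the gap would be 1.1 kcal/mol.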